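`CC(=O)/[CH:1]=[N+:5](/C)[O-:9].C[C:7]([N+](=O)[O-])=[CH2:6]>>CC(=O)[C@@H:1]1[N:5](C)[O:9][CH2:6][C@:7]1(C)[N+](=O)[O-]`

`C/[CH:1]=[N+:5](/C)[O-:9].C[C:7]([N+](=O)[O-])=[CH2:6]>>C[C@H:1]1[N:5](C)[O:9][CH2:6][C@@:7]1(C)[N+](=O)[O-]`

As drawn, from left to right, either reaction is a 1,3-dipolar cycloaddition of a nitrone to an alkene.

Both reactions use the same alkene: a terminal methylene carbon, C6, is double-bonded to C7, and C7 carries a methyl group and a nitro group. Both nitrones share the same working part: C1 is double-bonded to N5, and N5 carries a methyl group and O9. They are drawn with a positive charge on N5 and a negative charge on O9. C1 also carries one hydrogen. In each reaction, C1-C7 forms and O9-C6 forms. C1-N5 drops to a single bond, C7-C6 drops to a single bond, and no bond breaks outright. The charges on N5 and O9 are gone in the drawn products. The one change is the remaining group on C1: the acetyl member has an acetyl group there, joined through its carbonyl carbon, and the methyl member has a methyl group. C1 gains a bond, and the changed group sits directly on that atom. Each product is an isoxazolidine, a saturated five-membered ring running C1, N5, O9, C6, C7. C7 keeps its nitro and methyl groups, and N5 keeps its methyl group. C1 holds the acetyl group in the acetyl member's product and the methyl group in the methyl member's product.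

Which barrier is the lower is said only for gaps over 1.0 kcal/mol; the barriers are told at B3LYP-D3(BJ)/def2-SVP, in the gas phase, all of them; the geometries come from B3LYP-D3(BJ)/def2-SVP for both kinds of energy, the harmonic frequencies from the same level; the two barriers have one kind of zero: the separated molecules; to get the zero-point-corrected energy, the harmonic vibrations' zero-point energy is added to the electronic energy.

In electronic energy the calculation gives 8.9 kcal/mol for the acetyl member and 5.7 kcal/mol for the methyl member, a gap of 3.2 kcal/mol with the methyl member as the lower.

In the zero-point-corrected energy, the acetyl member has a barrier of 10.1 kcal/mol and the methyl member one of 7.7 kcal/mol; the gap is 2.4 kcal/mol, and the lower barrier is the methyl member's.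

Going from electronic energy to the zero-point-corrected energy, the barrier of the acetyl member moves by +1.2 kcal/mol, that of the methyl member by +2.0 kcal/mol; taken as the methyl member's barrier less the acetyl member's, the gap is -3.2 kcal/mol in electronic energy and -2.4 kcal/mol in the zero-point-corrected energy, a move of 0.8 kcal/mol.

Among 161 counted pairs that 208 reactions of the class form, a barrier's move has a median size of 1.6 kcal/mol, a gap's move one of 0.2 kcal/mol, and eight of ten gaps move by no more than 0.4 kcal/mol; among the 97 pairs with a called gap in electronic energy the order is the same in the zero-point-corrected energy for 88, the other way round for none and too close to call for 9; this pair is among those counted.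

Should a further pair of this class come up, the gap in electronic energy stands for the gap in the zero-point-corrected energy, give or take 0.4 kcal/mol in eight cases of ten; against a gap's 0.2 kcal/mol, a barrier's own median move is 1.6 kcal/mol: twice as much or more; what is counted is how the change of the kind of energy carries through a pair, not the error of the harmonic treatment.

For this pair the gap's move is 0.8 kcal/mol: beyond the 0.4 kcal/mol of eight in ten; the order of the two holds, with the methyl member the lower in electronic energy as in the zero-point-corrected energy.

How often such an estimate holds was counted on some computed cases of the class; for further cases it may hold less often.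

The members are compared by their exo transition states, and the endo ones are left out.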